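Seeing the two molecules side by side on the board, the forecaster thought of a cycloaddition in which a linear three-atom unit adds across a ring double bond. Let us retell that reasoning and then walk through what the calculation finds.

Here is what we can read from the drawing. The whole step is `[N-:8]=[N+:3]=[O:6].CC(=O)O[C:5]1=[CH:1]CCC1>>CC(=O)O[C@:5]12CCC[C@H:1]1[O:6][N:3]=[N:8]2`. For the names we will use, partner A is `[N-:8]=[N+:3]=[O:6]`, which bears N3, O6 and N8, and partner B is `CC(=O)O[C:5]1=[CH:1]CCC1`, which bears C1 and C5. C5 bears the acetoxy group and C1 bears a hydrogen, and both sit in a five-membered carbocycle. O6-C1 forms and N8-C5 forms, so a second ring closes onto the carbocycle, sharing C1 and C5 with it. In the drawn product C1-C5 drops to a single bond, and so does O6-N3.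

Now the expectations. The forecaster reasoned that the three-atom partner should be very unreactive. It thought that bending the linear unit toward the shape needed for two new bonds would cost a good deal of energy. It also expected a further penalty in free energy from bringing two separate molecules into one. The forecaster judged that the pairing asked about, with the terminal nitrogen on the carbon that bears the acetoxy group, would be the electronically mismatched one. The barrier should, in the forecaster's view, come out high for these reasons.

On geometry, the forecaster thought the nitrogen-carbon contact should be the stronger of the two interactions. It therefore expected that new bond to be the tighter one at the saddle point, and it expected the oxygen-carbon bond to stay the longer one. The forecaster reasoned that a reaction giving back only a little free energy over a high barrier should have its transition state midway along the path. Both new bonds were expected to be still stretched beyond their final values there.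

We turn to the optimised saddle point, where the reacting atoms form a ring of five atoms, and we take the two new bonds one at a time. On the oxygen side we find an O6-C1 distance of 2.09 Å at the transition state. The forecast of 2.25 Å for O6-C1 came out 0.16 Å too long. For reference, the same contact ends as an O6-C1 distance of 1.44 Å at the product end of the path.

On the nitrogen side the structure has an N8-C5 distance of 2.05 Å at the transition state. Regarding this second length, the forecast of 2.12 Å for N8-C5 came out 0.07 Å too long, which counts as a hit. This bond finishes as an N8-C5 distance of 1.48 Å at the product end of the path.

The motion across the saddle point comes with a single imaginary frequency of 478i cm-1. Within that mode, O6-C1 makes up 44% of the stretching of the two forming bonds in the imaginary mode, and N8-C5 makes up 56% of the stretching of the two forming bonds in the imaginary mode.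

Before we ask about charge flow we want the frontier orbitals of the two partners in view. In the calculation, the gap from the HOMO of partner B to the LUMO of partner A at B3LYP-D3(BJ)/def2-SVP, 5.8 eV, is smaller than the gap from the HOMO of partner A to the LUMO of partner B at B3LYP-D3(BJ)/def2-SVP, 9.1 eV. A word on definitions before we go on: charges are IAO charges and bond orders are Wiberg bond orders in the IAO basis, at B3LYP-D3(BJ)/def2-SVP. With that settled, partner A has taken up 0.17 e of charge at the transition state.

How high is the climb? We need a convention for energies now: what follows is free energy (harmonic, 1 M) at ωB97M-V/def2-TZVP on geometries from B3LYP-D3(BJ)/def2-SVP in the gas phase wherever nothing else is named, with each barrier counted from the separated molecules. The step releases free energy, with a -4.3 kcal/mol reaction energy in free energy (harmonic, 1 M) between the separate, relaxed molecules of the two sides at ωB97M-V/def2-TZVP//B3LYP-D3(BJ)/def2-SVP in the gas phase. For the saddle point itself we get a 38.7 kcal/mol barrier in free energy (harmonic, 1 M) above the separated molecules at ωB97M-V/def2-TZVP//B3LYP-D3(BJ)/def2-SVP in the gas phase. The blind forecast of 38.0 kcal/mol for the barrier in free energy (harmonic, 1 M) above the separated molecules at ωB97M-V/def2-TZVP//B3LYP-D3(BJ)/def2-SVP in the gas phase came out 0.7 kcal/mol too low, which counts as a hit.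

That leaves the question of where along the path the saddle point sits. We look at the bond orders of the two new bonds, and the bond order of O6-C1 at the transition state, 0.33, is smaller than that of N8-C5, 0.39. The three bonds inside the partners show a bond order of 1.39 for O6-N3 at the transition state, a bond order of 1.41 for C1-C5 and a bond order of 2.09 for N8-N3. As a measure of progress, on average the two forming bonds stand at 38% of their change in bond order. The computed structure also carries a synchronicity of 0.92 at the transition state, and along the path the bonds change in one stage. As to the position of the saddle point, the blind forecast that the transition state would be central does not hold: this is an early transition state.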